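Notes to self on this one, atoms numbered: `[CH2:5]=[O+:6][O-:7].CC(=O)N(C)[CH:8]=[CH2:9]>>CC(=O)N(C)[C@@H:8]1[CH2:5][O:6][O:7][CH2:9]1`. Start with what sits on the reacting atoms, as drawn. In the carbonyl oxide `[CH2:5]=[O+:6][O-:7]`, C5 bears two hydrogens and a double bond to O6. O6 stands in the middle of the three-atom unit and has the formal plus charge. O7 is the terminal oxygen, with the formal minus charge and no further substituent. In the alkene `CC(=O)N(C)[CH:8]=[CH2:9]`, C9 is a bare methylene end with two hydrogens. C8 bears one hydrogen and the amide nitrogen, so the one substituent on any reacting atom of the step stands on C8. That nitrogen carries a methyl group and an acetyl group, which puts the acetyl carbonyl carbon two bonds away from C8.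

The step drawn here, read from left to right, is a 1,3-dipolar cycloaddition of a carbonyl oxide to an alkene.

Now the bookkeeping. C5-C8 forms, tying the carbon of the carbonyl oxide to the alkene carbon that bears the nitrogen. O7-C9 forms, tying the terminal oxygen to the methylene end. These are the two new bonds. C5-O6 drops to a single bond. C8-C9 drops to a single bond. No bond is lost outright, and the two oxygens stay bonded to each other, single as drawn on both sides. C5, C8 and C9 each end up with four single bonds. The amide group changes no bond as drawn: its nitrogen, methyl group and acetyl group come through untouched.

The product `CC(=O)N(C)[C@@H:8]1[CH2:5][O:6][O:7][CH2:9]1` is a neutral five-membered ring of three carbons and two adjacent oxygens, and both formal charges are gone. The amide nitrogen hangs on the ring carbon between the two methylene groups, and the two oxygens lie opposite that carbon. Strip the labels and those two methylene groups look alike, each bound to the amide-bearing carbon and to one oxygen. The labels keep them apart: C5 came from the carbonyl oxide and C9 from the alkene. The transition state of this step has the endo shape.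

Counted from the complex of the two partners, the energies are electronic, at B3LYP-D3(BJ)/def2-SVP in the gas phase; how far a bond has come is measured by the share made of its change in Wiberg bond order from end to end of the path. The step has a barrier of 5.9 kcal/mol and a reaction energy of -50.9 kcal/mol. The saddle point has C5-C8 at 2.27 Å (bond order 0.28) and O7-C9 at 2.32 Å (bond order 0.24). There the two forming bonds have come 25% of their way on the mean; in its class, 66 steps computed alike, the median is 21% and eight of ten lie between 17% and 27%: this step lies inside that span. Up to a reaction energy of -52.5 kcal/mol, their median, these steps make up the more downhill half, with saddle points at a median of 20%; the other half at 25%: in this class the bonds have come less far at the saddle points of the more downhill steps; this step is of the less downhill half. Over 154 classes computed alike the classes' saddle points lie at a median of 26% in the most downhill third of the classes, by their median reaction energies (-108.0 kcal/mol to -35.0 kcal/mol), of 39% in the middle third and of 51% in the third at the uphill end (-10.0 kcal/mol to +38.3 kcal/mol); this step's class, at -52.5 kcal/mol, stands in the first third; for related steps textbooks know this direction, the more downhill the earlier the saddle point, as the Hammond postulate. Within 6 points of the median of this step's class: there lie eight of ten or more of its steps, and so much a next step of the class has to allow for; less far the more downhill that next step is.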